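The bonds at stake in `c1n[cH:1][n:8][n:4][cH:6]1.C[C:2]#[C:7]Br>>C[c:2]1[cH:1]nc[cH:6][c:7]1Br.[N:4]#[N:8]` are C6-C7 and C1-C2, which form, and C6-N4 and N8-C1, which break. The step drawn here, read from left to right, is a Diels-Alder reaction of a triazine or pyridazine with an alkyne in which dinitrogen leaves in the same kinetic step. From the saddle point the path followed at this level leads down to the aromatic ring and dinitrogen and passes the bicyclic adduct's geometry without stopping at a minimum. On the left stands the triazine, a six-membered ring of three nitrogens and three carbons, with N4 and N8 as neighbours. C1 carries a hydrogen and lies between N8 and the third ring nitrogen. C6 carries a hydrogen and is bonded to N4 and to the unlabelled ring carbon, which also carries a hydrogen. The partner is a bromoalkyne: C2 and C7 are joined by a triple bond, C2 carries a methyl group and C7 carries a bromine atom. On the right stand two molecules. One is a pyridine, a six-membered ring of one nitrogen and five carbons, built from C1, C2, C7, C6, the unlabelled carbon and the third nitrogen of the triazine. In this ring C7, with its bromine, lies opposite the nitrogen, and C2-C7 is a ring bond. The other molecule is dinitrogen, in which N4 and N8 are joined by a triple bond and belong to no ring. One set of geometries, optimised at B3LYP-D3(BJ)/def2-SVP, serves both levels; the energies are electronic, in the gas phase; each reaction energy is taken between the separate, relaxed molecules of the two sides. This step's reaction energy reads -104.2 kcal/mol at M06-2X/def2-TZVP and -106.1 kcal/mol at ωB97M-V/def2-TZVP: a shift of -1.9 kcal/mol. Among the 296 steps counted for this class, the shift has a median of -1.4 kcal/mol, eight of ten from -1.8 kcal/mol to -0.9 kcal/mol; this step is among those counted and lies under that span. On a further step of the class, take 1.4 kcal/mol off its reaction energy at M06-2X/def2-TZVP to estimate the one at ωB97M-V/def2-TZVP, give or take 0.5 kcal/mol, that span's farthest reach from its median; such a margin covers the move from one level to the other and says nothing of the error left at the second. For this step the rule yields -104.2 kcal/mol less 1.4 kcal/mol, that is -105.6 kcal/mol; the calculation at ωB97M-V/def2-TZVP has -106.1 kcal/mol; the two values lie 0.5 kcal/mol apart, inside the margin; taken over unchanged, the value at M06-2X/def2-TZVP would lie 1.9 kcal/mol from the one at ωB97M-V/def2-TZVP; since the margin is the span's longer side, a step beyond the end nearer the median can still lie inside it.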